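For the step `CC(C)C[C:2]([C:3](C)=[O:9])=[C:8]=[O:5].CO[C:6]#[CH:7]>>CO[c:6]1[c:8](=[O:5])[c:2](CC(C)C)[c:3](C)[o:9][cH:7]1`, how high is the barrier, and what does the transition state look like?

The forecaster could see the structures, the bonds that change, the level and the medium, but it could see no number of the calculation. The step drawn here, read from left to right, is a [4+2] cycloaddition of an alpha-oxoketene with an alkyne to a 4H-pyran-4-one. Partner A is `C[C:3](=[O:9])[C:2](=[C:8]=[O:5])CC(C)C`, which bears C2, C3, O5, C8 and O9, and partner B is `[CH:7]#[C:6]OC`, which bears C6 and C7.

In partner A, C2 carries the isobutyl group and is bonded to C3 and C8. C3 carries a methyl group and is doubly bonded to O9, while C8 is doubly bonded to C2 and to O5. In partner B, C6 carries the methoxy group, C7 carries the hydrogen, and the two are triply bonded. O9-C7 forms and C8-C6 forms. The product has a six-membered ring.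

The forecaster pictured partner A as the four-atom component and partner B as the two-atom component of one concerted closure. It reasoned that partner A would be a reactive cumulene with low distortion cost. The forecaster argued that the methoxy group would lower the distortion of partner B. The forecaster thought the pairing of C8 with C6 and of O9 with C7 would be mismatched, and it concluded that the low distortion costs would keep the barrier down all the same. The forecaster expected good overlap between the two carbons of C8-C6, and it expected that contact to be the shorter one at the transition state. It mistook the carbonyl oxygen, which is a hard site, for a softer nucleophile toward the alkyne, and so judged that O9-C7 should be the longer contact. The forecaster expected a strongly exothermic ring closure, and it concluded that the transition state should sit central.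

The energies come next. What follows is electronic energy at B3LYP-D3(BJ)/def2-TZVP on geometries from B3LYP-D3(BJ)/def2-SVP in the gas phase wherever nothing else is named, with each barrier counted from the separated molecules. Two barrier values come out of the calculation. The first is a 20.8 kcal/mol barrier in electronic energy above the separated molecules at B3LYP-D3(BJ)/def2-SVP in the gas phase. The second is a 24.3 kcal/mol barrier in electronic energy above the separated molecules at B3LYP-D3(BJ)/def2-TZVP//B3LYP-D3(BJ)/def2-SVP in the gas phase; the blind forecast of 18.0 kcal/mol for the barrier in electronic energy above the separated molecules at B3LYP-D3(BJ)/def2-TZVP//B3LYP-D3(BJ)/def2-SVP in the gas phase lies 6.3 kcal/mol under the calculated value. Between the two ends of the step stands a -59.2 kcal/mol reaction energy in electronic energy between the separate, relaxed molecules of the two sides at B3LYP-D3(BJ)/def2-TZVP//B3LYP-D3(BJ)/def2-SVP in the gas phase.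

Now the geometry. The optimised structure has an O9-C7 distance of 2.18 Å at the transition state; the forecast of 2.25 Å for O9-C7 is 0.07 Å longer than the calculated value and counts as a hit. Across the other forming bond lies a C8-C6 distance of 2.07 Å. The forecast of 2.05 Å for C8-C6 is 0.02 Å shorter than the calculated value and counts as a hit. The ring closes with an O9-C7 distance of 1.35 Å at the product end of the path and a C8-C6 distance of 1.48 Å.

What does it cost to deform the partners? The energy split has an electronic distortion energy of partner A of 18.6 kcal/mol at B3LYP-D3(BJ)/def2-SVP in the gas phase beside an electronic distortion energy of partner B of 11.6 kcal/mol at B3LYP-D3(BJ)/def2-SVP in the gas phase. Against these stands an electronic interaction energy of -9.5 kcal/mol between the two distorted partners at the transition state at B3LYP-D3(BJ)/def2-SVP in the gas phase.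

Which orbital pair lies closer? Partner A brings the HOMO of partner A at -6.7 eV at B3LYP-D3(BJ)/def2-SVP and the LUMO of partner A at -1.3 eV at B3LYP-D3(BJ)/def2-SVP. Partner B brings the HOMO of partner B at -6.6 eV at B3LYP-D3(BJ)/def2-SVP and the LUMO of partner B at 1.3 eV at B3LYP-D3(BJ)/def2-SVP. The gap from the HOMO of partner A to the LUMO of partner B at B3LYP-D3(BJ)/def2-SVP, 8.0 eV, is larger than the gap from the HOMO of partner B to the LUMO of partner A at B3LYP-D3(BJ)/def2-SVP, 5.3 eV.

The charges are IAO charges and the bond orders are of Wiberg's kind, in the IAO basis, at B3LYP-D3(BJ)/def2-SVP. On the flow of charge, partner B has given up 0.12 e of charge at the transition state, and partner A has taken up 0.12 e of charge at the transition state.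

How far have the bonds come? The path runs in one stage. Inside partner A the structure shows a bond order of 1.22 for C3-C2 at the transition state, a bond order of 1.59 for O9-C3 and a bond order of 1.39 for C2-C8, along with a bond order of 1.95 for C8-O5. Partner B has a bond order of 2.32 for C7-C6. The two forming bonds have a bond order of 0.21 for O9-C7 and a bond order of 0.32 for C8-C6. O9-C7 has covered 18% of the way to its product bond order, and C8-C6 has covered 31% of the way to its product bond order. The two forming bonds have made 25% of their change in bond order on average, with a synchronicity of 0.74 at the transition state. The blind forecast that the transition state would be central does not hold: the saddle point is early.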